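`Cl[C:8]1=[CH:1]CC[CH:4]=[CH:2]1.COC(=O)[CH:3]=[CH2:6]`

Notes to self on what "the barrier" means for this cycloaddition. Six atoms make up the ring in which the bonds change: C1, C8, C2 and C4 from the diene `Cl[C:8]1=[CH:1]CC[CH:4]=[CH:2]1`, C3 and C6 from the acrylate `COC(=O)[CH:3]=[CH2:6]`. C1-C3 forms and C4-C6 forms. C8-C2 rises to a double bond, while C1-C8, C2-C4 and C3-C6 each drop to a single bond. The chlorine stands on C8, the ester group on C3, and the bicyclic product is `COC(=O)[C@@H]1C[C@@H]2C=C(Cl)[C@H]1CC2`. The saddle point is endo, with the diene s-cis.

Questions to keep open: how high is the climb, and how does the number change with the kind of energy and with the level of theory?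

Convention for these notes: the level is ωB97M-V/def2-TZVP//B3LYP-D3(BJ)/def2-SVP in the gas phase and the energies are given in electronic energy, unless something else is named; a barrier is counted from the separated molecules. With that fixed, the calculation finds a 16.8 kcal/mol barrier in electronic energy above the separated molecules at ωB97M-V/def2-TZVP//B3LYP-D3(BJ)/def2-SVP in the gas phase.

Now the kinds of energy, one after another. With vibrations at their ground level counted in, I get an 18.7 kcal/mol barrier in electronic energy with zero-point energy above the separated molecules at ωB97M-V/def2-TZVP//B3LYP-D3(BJ)/def2-SVP in the gas phase. Next comes a 17.9 kcal/mol barrier in enthalpy above the separated molecules at ωB97M-V/def2-TZVP//B3LYP-D3(BJ)/def2-SVP in the gas phase. The free energy of activation is the difference in Gibbs energy between the saddle point and the chosen starting state, and it is the quantity that enters the rate constant. For this step it comes out as a 32.5 kcal/mol barrier in free energy (harmonic, 1 atm) above the separated molecules at ωB97M-V/def2-TZVP//B3LYP-D3(BJ)/def2-SVP in the gas phase. On the geometry's own level, going from electronic energy to free energy (harmonic, 1 atm) at B3LYP-D3(BJ)/def2-SVP in the gas phase raises the barrier, counted from the separated molecules, by 15.6 kcal/mol. Treating the low modes differently leaves a 33.0 kcal/mol barrier in free energy (low modes after Grimme, 1 atm) above the separated molecules at ωB97M-V/def2-TZVP//B3LYP-D3(BJ)/def2-SVP in the gas phase.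

What do other levels give on the same geometries? Side by side, the barrier in electronic energy above the separated molecules in the gas phase, always with the saddle point and the minima on both sides as optimised at B3LYP-D3(BJ)/def2-SVP, comes to 8.9 kcal/mol at B3LYP-D3(BJ)/def2-SVP, 9.7 kcal/mol at B3LYP-D3(BJ)/6-31G(d), 17.3 kcal/mol at ωB97X-D/6-311+G(d,p), 19.1 kcal/mol at ωB97X-D/def2-TZVP and 16.8 kcal/mol at ωB97M-V/def2-TZVP. As shifts: set against B3LYP-D3(BJ)/def2-SVP, B3LYP-D3(BJ)/6-31G(d)//B3LYP-D3(BJ)/def2-SVP moves the barrier, counted from the separated molecules, by 0.8 kcal/mol, which counts as about the same, both in electronic energy in the gas phase. Then, set against B3LYP-D3(BJ)/def2-SVP, ωB97X-D/6-311+G(d,p)//B3LYP-D3(BJ)/def2-SVP raises the barrier, counted from the separated molecules, by 8.4 kcal/mol, both in electronic energy in the gas phase. Also, set against B3LYP-D3(BJ)/def2-SVP, ωB97X-D/def2-TZVP//B3LYP-D3(BJ)/def2-SVP raises the barrier, counted from the separated molecules, by 10.1 kcal/mol, both in electronic energy in the gas phase.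

Back to the standard state, the entry I want to find again when I reopen these notes is a 31.1 kcal/mol barrier in free energy (low modes after Grimme, 1 M) above the separated molecules at ωB97M-V/def2-TZVP//B3LYP-D3(BJ)/def2-SVP in the gas phase.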